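`COC(=O)[C:8](C#N)=[N+:4]=[N-:2].CCN(C)[C:5]#[N:7]`

Student: One saddle point, yet I keep seeing several barriers quoted for it, so what does "the barrier" actually mean?

Tutor: Start with the ring of five reacting atoms in which the bonds change, C8, N4, N2, N7 and C5, and read them off the reaction as drawn: `COC(=O)[C:8](C#N)=[N+:4]=[N-:2].CCN(C)[C:5]#[N:7]>>CCN(C)[C:5]1=[N:7][N:2]=[N:4][C@@:8]1(C#N)C(=O)OC`. The step drawn here, read from left to right, is a 1,3-dipolar cycloaddition of a diazo compound to a cyano group. On the left, C8 carries an ester group and a cyano group that stays untouched, and it is joined to the chain N4 and N2. In the partner, C5 is triple-bonded to N7 and joined to a nitrogen bearing an ethyl and a methyl group. Two bonds form, C8-C5 and N2-N7, and they close the ring drawn on the right. C8-N4 drops to a single bond. C5-N7, triple on the left, is double on the right.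

Now to your question. How high is the saddle point that lies between these two sides? What is its height counted from, and in which kind of energy? How far apart do the numbers lie when that kind of energy changes?

We need one convention to begin with: unless something else is named, barriers are counted from the separated molecules and given in electronic energy, in the gas phase, at ωB97M-V/def2-TZVP//B3LYP-D3(BJ)/def2-SVP. On that footing, the calculation gives a 27.7 kcal/mol barrier at ωB97M-V/def2-TZVP//B3LYP-D3(BJ)/def2-SVP in the gas phase, in electronic energy, above the separated molecules. From here on the saddle point stays the same, and the kind of energy is what changes. With zero-point energy included, we arrive at a 28.7 kcal/mol barrier at ωB97M-V/def2-TZVP//B3LYP-D3(BJ)/def2-SVP in the gas phase, in electronic energy with zero-point energy, above the separated molecules. Enthalpy brings a 28.0 kcal/mol barrier at ωB97M-V/def2-TZVP//B3LYP-D3(BJ)/def2-SVP in the gas phase, in enthalpy, above the separated molecules. Seen as a shift, at B3LYP-D3(BJ)/def2-SVP in the gas phase, enthalpy in place of electronic energy moves the barrier, counted from the separated molecules, by 0.3 kcal/mol: the two values count as about the same.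

The next kind needs a definition. It is the difference between the saddle point and the separated starting molecules in their standard state at a given temperature, thermal motion included, and it is the quantity that enters the rate constant in transition-state theory.

For this step, the calculation places a 42.6 kcal/mol barrier at ωB97M-V/def2-TZVP//B3LYP-D3(BJ)/def2-SVP in the gas phase, in free energy (harmonic, 1 atm), above the separated molecules. Seen as a shift, at B3LYP-D3(BJ)/def2-SVP in the gas phase, free energy (harmonic, 1 atm) in place of electronic energy raises the barrier, counted from the separated molecules, by 14.9 kcal/mol. The treatment of low modes comes next, with a 43.2 kcal/mol barrier at ωB97M-V/def2-TZVP//B3LYP-D3(BJ)/def2-SVP in the gas phase, in free energy (low modes after Grimme, 1 atm), above the separated molecules. A change of standard state brings a 40.7 kcal/mol barrier at ωB97M-V/def2-TZVP//B3LYP-D3(BJ)/def2-SVP in the gas phase, in free energy (harmonic, 1 M), above the separated molecules, and with the low modes treated as before, a 41.3 kcal/mol barrier at ωB97M-V/def2-TZVP//B3LYP-D3(BJ)/def2-SVP in the gas phase, in free energy (low modes after Grimme, 1 M), above the separated molecules.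

That leaves the far end of the path, the closed ring itself. The step has a -5.0 kcal/mol reaction energy at ωB97M-V/def2-TZVP//B3LYP-D3(BJ)/def2-SVP in the gas phase, in electronic energy, between the minima at the two ends of the path. It also shows a -0.4 kcal/mol reaction energy at B3LYP-D3(BJ)/def2-SVP in the gas phase, in electronic energy, between the minima at the two ends of the path.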